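In `COc1ccc([C:3](=[O:2])/[CH:1]=[CH:7]\[O:6][C:9](C)=O)cc1>>COc1ccc(/[C:3]([O:2][C:9](C)=O)=[CH:1]/[CH:7]=[O:6])cc1`, O2-C9 forms. O6-C9 breaks. The step drawn here, read from left to right, is a 1,5-shift of an acyl group between the two oxygens of an enol ester of a 1,3-dicarbonyl compound.

The reactant, `COc1ccc([C:3](=[O:2])/[CH:1]=[CH:7]\[O:6][C:9](C)=O)cc1`, is built on a chain of three carbons: C3, C1 and C7. C3 is a ketone carbon. It carries O2 by a double bond, and it also carries a benzene ring with a methoxy group para to C3. C1 and C7 each bear one hydrogen and are joined by a double bond. C7 also bears O6, and O6 bears the acetyl group, whose carbon is C9. As drawn, C3 and O6 stand on the same side of the C1-C7 double bond. The five atoms O2, C3, C1, C7 and O6 make an open chain with an oxygen at each end, and C9 is attached at the O6 end. The methyl group on C9 and the doubly bonded oxygen on C9 take no part in the bond changes, and neither do the benzene ring and its methoxy group.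

In the same step, C3-C1 rises to a double bond, C1-C7 drops to a single bond, C7-O6 rises to a double bond and O2-C3 drops to a single bond. In the product, `COc1ccc(/[C:3](=[CH:1]/[CH:7]=[O:6])[O:2][C:9](C)=O)cc1`, O2 bears the acetyl group and is the enol ester oxygen on C3, and C7 is an aldehyde carbon. As drawn, O2 and C7 stand on the same side of the new C3-C1 double bond.

The geometries come from B3LYP-D3(BJ)/def2-SVP; the barriers, electronic energies in the gas phase, count from the reactant at its lowest located minimum. From B3LYP-D3(BJ)/def2-SVP to B3LYP-D3(BJ)/def2-TZVP this step's barrier goes from 12.8 kcal/mol to 13.8 kcal/mol: by +1.0 kcal/mol. Among the 160 steps of its class computed alike the median move is -0.1 kcal/mol; between -0.5 kcal/mol and +0.7 kcal/mol lie eight of ten: this step lies over the upper end of that span. A small median move, -0.1 kcal/mol: on a next step of this class computed alike allow for 0.8 kcal/mol around the barrier at B3LYP-D3(BJ)/def2-SVP with the median added: so near the sum came to the barrier at B3LYP-D3(BJ)/def2-TZVP in eight of ten or more of these steps. On this step itself 12.8 kcal/mol with the median added gives 12.7 kcal/mol, 1.1 kcal/mol from the 13.8 kcal/mol at B3LYP-D3(BJ)/def2-TZVP: outside that allowance.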